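`CCOC(=O)/[CH:5]=[CH:4]/[O:9][CH2:3][C:8]#[CH:2]>>CCOC(=O)[C@H:5]([CH:2]=[C:8]=[CH2:3])[CH:4]=[O:9]`

`COC(OC)/[CH:5]=[CH:4]/[O:9][CH2:3][C:8]#[CH:2]>>COC(OC)[C@@H:5]([CH:2]=[C:8]=[CH2:3])[CH:4]=[O:9]`

As drawn, from left to right, either reaction is a propargyl Claisen-type [3,3]-sigmatropic rearrangement to an allene.

The single change between the two structures is the group on C5: the ethoxycarbonyl member has an ester carbon there, doubly bonded to one oxygen and singly bonded to an ethoxy oxygen, and the dimethoxymethyl member has a carbon bearing one hydrogen and two methoxy groups. Everything else is common to both. Each reactant is a propargyl vinyl ether: O9 links the vinyl carbon C4 to the methylene carbon C3, C4 is doubly bonded to C5, and C3 carries the alkyne C8-C2, whose terminal carbon C2 bears a hydrogen. In both members C5-C2 forms and O9-C3 breaks. C4-O9 rises to a double bond, C5-C4 drops to a single bond, C3-C8 rises to a double bond, and C8-C2 drops from triple to double. The reacting atoms C5, C4, O9, C3, C8 and C2 form a ring of six at the transition state. The changed group sits directly on C5, an atom that gains a bond, and stands outside that ring. Each product is an allene running from C2 through C8 to a methylene end at C3, with C2 attached to C5. C5 also carries an aldehyde group, made up of C4 and O9, a hydrogen and the changed group.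

The energies in both media rest on the geometries optimised in the gas phase; which barrier is the lower is said only for gaps over 1.0 kcal/mol; either member's barrier starts from the reactant at its lowest located minimum; all barriers here are electronic energies from one level, B3LYP-D3(BJ)/def2-SVP.

In the gas phase the calculation gives 30.2 kcal/mol for the ethoxycarbonyl member and 25.5 kcal/mol for the dimethoxymethyl member, a gap of 4.7 kcal/mol with the dimethoxymethyl member as the lower.

In a conductor-like polarizable continuum model of acetonitrile, the ethoxycarbonyl member has a barrier of 30.6 kcal/mol and the dimethoxymethyl member one of 27.2 kcal/mol, a gap of 3.4 kcal/mol with the dimethoxymethyl member as the lower.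

Set against the gas phase, the conductor-like model of acetonitrile moves the ethoxycarbonyl member's barrier by +0.4 kcal/mol and the dimethoxymethyl member's by +1.7 kcal/mol; the gap between the two, counted as the dimethoxymethyl member's barrier less the ethoxycarbonyl member's, changes from -4.7 kcal/mol to -3.4 kcal/mol, by 1.3 kcal/mol.

Across 79 counted pairs of 54 reactions in this class, a barrier's move has a median size of 0.5 kcal/mol, a gap's move one of 0.4 kcal/mol, and eight of ten gaps move by no more than 0.7 kcal/mol; where the gap is called in the gas phase, in 64 pairs, the order holds in the conductor-like model of acetonitrile in 62, turns in none and is too close to call in 2; the count holds this pair too.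

Should a further pair of this class come up, take the gap in the gas phase as the estimate of the gap in the conductor-like model of acetonitrile, usually to within 0.7 kcal/mol; a barrier by itself moves by 0.5 kcal/mol in the median, more than a gap (0.4 kcal/mol) but less than twice as far; the 0.7 kcal/mol comes from the spread of the gaps' moves and holds nothing of the error of the continuum model.

This pair's own move of the gap, 1.3 kcal/mol, lies beyond the 0.7 kcal/mol of eight in ten; the dimethoxymethyl member has the lower barrier in the gas phase and in the conductor-like model of acetonitrile alike: the order holds.

How often such an estimate holds was counted on some computed cases of the class; for further cases it may hold less often.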